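`C/[N+:5]([CH2-:8])=[CH:2]\C#N.FC(F)(F)[C:4]#[CH:6]>>C[N:5]1[CH2:8][C:4](C(F)(F)F)=[CH:6][C@H:2]1C#N`

`C/[N+:5]([CH2-:8])=[CH:2]\C#N.CS[C:4]#[CH:6]>>CS[C:4]1=[CH:6][C@H:2](C#N)[N:5](C)[CH2:8]1`

One class holds both reactions shown: taken from left to right as drawn, either one is a 1,3-dipolar cycloaddition of an azomethine ylide to an alkyne.

The single change between the two structures is the group on C4: a trifluoromethyl group in the trifluoromethyl member, bound through its carbon, and a methylthio group in the methylthio member, bound through its sulfur. The left-hand side of each reaction holds two separate molecules. One is the azomethine ylide, with the chain C8, N5, C2, a formal negative charge on C8, a formal positive charge on N5 and a cyano group on C2. The other is the alkyne, whose triple bond joins C4 to C6, with a hydrogen on C6. The right-hand side holds one molecule, a five-membered ring of N5, C8, C4, C6 and C2, with no formal charges. In both reactions the right-hand side has two new bonds: C2-C6 forms and C8-C4 forms. No bond between two atoms is gone. C6-C4 is a double bond on the right-hand side, and the double bond between N5 and C2 is a single bond there. The changed group stands directly on an atom whose bonds change, on both sides: at the left on the alkyne carbon C4, and at the right on the ring carbon C4, which carries the new bond to C8 and the double bond to C6.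

Lower means further towards the negative; at 1.0 kcal/mol or less apart, two reaction energies are too close to call; the four reaction energies are electronic energies, computed at B3LYP-D3(BJ)/def2-SVP; for both members the reaction energy is taken between the separate, relaxed molecules of the two sides, right-hand side less left-hand side; the same structures, those optimised in the gas phase, are used in both media.

In the gas phase the reaction energy of the trifluoromethyl member is -79.6 kcal/mol and that of the methylthio member -73.5 kcal/mol: a difference of 6.1 kcal/mol, and the trifluoromethyl member lies lower.

In a conductor-like polarizable continuum model of toluene, -77.0 kcal/mol is computed as the reaction energy of the trifluoromethyl member, -70.8 kcal/mol as that of the methylthio member; the difference comes to 6.2 kcal/mol, and the lower value belongs to the trifluoromethyl member.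

On paper, the methylthio member's reaction forwards and the trifluoromethyl member's backwards add up to an exchange, whose energy is the methylthio member's reaction energy less the trifluoromethyl member's.

From the gas phase to the conductor-like model of toluene, +2.6 kcal/mol is the shift of the trifluoromethyl member's reaction energy and +2.7 kcal/mol that of the methylthio member's; that takes the difference from +6.1 kcal/mol to +6.2 kcal/mol: a change of 0.1 kcal/mol.

The count for this class covers 545 pairs built from 374 reactions: the median shift of a reaction energy is 2.3 kcal/mol in size, the median change of a difference 0.4 kcal/mol; eight in ten differences change by 0.8 kcal/mol or less; of 468 pairs with a lower member in the gas phase, that member is still the lower in the conductor-like model of toluene in 462, the other one in none, and the call is too close in 6; that count includes this pair.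

On a further pair from this class, the difference in the conductor-like model of toluene can be put equal to the one in the gas phase, a rule that is off by 0.8 kcal/mol or less eight times out of ten; the ranking is kept in 462 of 468 ranked pairs; for a single reaction energy the median shift is 2.3 kcal/mol, two times the difference's 0.4 kcal/mol or more; what is measured is the change of medium, not the error of the continuum model.

The rule, applied to this pair, misses by 0.1 kcal/mol, within the 0.8 kcal/mol allowed; the ranking is the same both times: the trifluoromethyl member lies lower in the gas phase and in the conductor-like model of toluene.

How often such an estimate holds was counted on some computed cases of the class; for further cases it may hold less often.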